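Bonds to make and bonds to break, by atom label, start from this drawing: `CC(C)O[C:6](/[CH:1]=[N:2]/C)=[N+:5]=[N-:3]>>CC(C)O[c:6]1[cH:1][n:2](C)[n:3][n:5]1`. As drawn, from left to right, this step is a ring closure of an alpha-diazoimine to a 1,2,3-triazole. The left side is an open chain with two working parts next to each other. One is the diazo unit, with C6, N5 and N3 in a row and N3 at the free end. The other is the imine, with C1 double-bonded to N2. C1-C6 is the single bond that links these two parts. N5 carries a formal plus charge and N3 a formal minus charge. The right side is a neutral five-membered ring with three nitrogens and two carbons. The one new bond is N2-N3, between the imine nitrogen and the free end of the diazo unit, and it closes the ring. No pair of bonded atoms comes apart completely, and the bond changes in the drawing are changes between double and single bonds. With the ring written in localised double bonds, N2-C1 and C6-N5 drop to single bonds and C1-C6 rises to a double bond. Both formal charges are gone on the right. At the reacting atoms, a methyl group sits on N2, an isopropoxy group sits on C6 through its oxygen, and one hydrogen sits on C1. The level is B3LYP-D3(BJ)/def2-SVP in the gas phase, for geometries and harmonic frequencies too; a reaction energy here is the product side's energy less the reactant side's, taken between the reactant and the product, each at its lowest located minimum; throughout this class one molecule becomes another. This step's reaction energy: -31.9 kcal/mol in electronic energy, -29.3 kcal/mol with zero-point energy; the correction is +2.6 kcal/mol. The correction is a change in zero-point energy, the energy that every vibration keeps even at absolute zero: as many molecules leave as entered, and what changes is how stiff the vibrations are. Over 14,077 computed steps of every class in which one molecule becomes another (up to 26 non-hydrogen atoms), the median of the corrections is 0.0 kcal/mol and four in five fall between -0.9 kcal/mol and +1.8 kcal/mol; so a step of no known class is estimated by its electronic reaction energy unchanged, with 1.8 kcal/mol as the margin. +2.1 kcal/mol is the median correction of 92 counted steps of this one class; four in five of them lie from +1.8 kcal/mol to +2.5 kcal/mol; this step's own correction lies over that range. For a further step of the class: add 2.1 kcal/mol to its electronic reaction energy to obtain the one with zero-point energy; margin 0.4 kcal/mol (how far that range reaches from its median); the two margins come from how far the corrections scatter; the error of the level itself is in neither. This step by the coarser rule: -31.9 kcal/mol unchanged, against -29.3 kcal/mol from the calculation, a gap of 2.6 kcal/mol, outside that rule's margin of 1.8 kcal/mol. With the class's median instead, -31.9 kcal/mol plus 2.1 kcal/mol makes -29.8 kcal/mol, 0.5 kcal/mol away from the computed -29.3 kcal/mol, outside the class's margin of 0.4 kcal/mol; here the class's rule comes nearer.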